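`COC/[CH:7]=[CH:5]/[CH2:6][N+:3](C)(C)[O-:2]`

Start at the nitrogen. N3 carries two methyl groups, a formal positive charge and the oxygen O2, which bears the formal negative charge. Its fourth bond runs to the methylene carbon C6. C6 is joined to C5, and C5 stands in a double bond to C7, whose other substituent is the methoxymethyl group. Reading along the chain from O2 leads through N3, C6 and C5 to C7. The step as drawn is `COC/[CH:7]=[CH:5]/[CH2:6][N+:3](C)(C)[O-:2]>>COC[C@@H:7]([CH:5]=[CH2:6])[O:2][N:3](C)C`.

Which bonds change between the two sides? C7-O2 forms and C6-N3 breaks. C5-C6 rises to a double bond, and C7-C5 drops to a single bond. The methoxymethyl group stays on C7, which now also bears the oxygen and a vinyl group. The two methyl groups stay on N3, and the product has no formal charges.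

As drawn, from left to right, this step is a [2,3]-Meisenheimer rearrangement of an allylic amine oxide.

At which level was the path found? The saddle point and the minima on both sides were optimised at B3LYP-D3(BJ)/def2-SVP. The three other levels, M06-2X/def2-TZVP, ωB97M-V/def2-TZVP and ωB97X-D/def2-SVP, are single points on those same geometries. What does each of them do to the barrier, and what height does the barrier have at each? Energies are given in electronic energy at B3LYP-D3(BJ)/def2-SVP in the gas phase and a barrier is counted from the reactant at its lowest located minimum, unless something else is named.

Take the shifts one level at a time, beginning with the first of the three: going from B3LYP-D3(BJ)/def2-SVP to M06-2X/def2-TZVP//B3LYP-D3(BJ)/def2-SVP, in electronic energy in the gas phase, raises the barrier, counted from the reactant at its lowest located minimum, by 12.3 kcal/mol. The next level has the same basis set as the one before it, and for this one, going from B3LYP-D3(BJ)/def2-SVP to ωB97M-V/def2-TZVP//B3LYP-D3(BJ)/def2-SVP, in electronic energy in the gas phase, raises the barrier, counted from the reactant at its lowest located minimum, by 10.6 kcal/mol. The third level has the basis set of the geometry's own level, and here, going from B3LYP-D3(BJ)/def2-SVP to ωB97X-D/def2-SVP//B3LYP-D3(BJ)/def2-SVP, in electronic energy in the gas phase, raises the barrier, counted from the reactant at its lowest located minimum, by 5.9 kcal/mol.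

How high is the barrier itself at each of these levels? On the geometries optimised at B3LYP-D3(BJ)/def2-SVP, the saddle point's and those of the minima on both sides, the barrier in electronic energy above the reactant at its lowest located minimum in the gas phase comes to 9.0 kcal/mol at B3LYP-D3(BJ)/def2-SVP, 21.3 kcal/mol at M06-2X/def2-TZVP, 19.6 kcal/mol at ωB97M-V/def2-TZVP and 14.9 kcal/mol at ωB97X-D/def2-SVP.

Now the reaction energies, taken in the same order of levels, with the geometry's own level at the head. For that level the step from the amine oxide to the open-chain product has a reaction energy of -15.6 kcal/mol at B3LYP-D3(BJ)/def2-SVP in the gas phase, in electronic energy, between the reactant and the product, each at its lowest located minimum. The first of the single points gives a reaction energy of -11.6 kcal/mol at M06-2X/def2-TZVP//B3LYP-D3(BJ)/def2-SVP in the gas phase, in electronic energy, between the reactant and the product, each at its lowest located minimum. The second comes out with a reaction energy of -12.7 kcal/mol at ωB97M-V/def2-TZVP//B3LYP-D3(BJ)/def2-SVP in the gas phase, in electronic energy, between the reactant and the product, each at its lowest located minimum. The third has a reaction energy of -16.2 kcal/mol at ωB97X-D/def2-SVP//B3LYP-D3(BJ)/def2-SVP in the gas phase, in electronic energy, between the reactant and the product, each at its lowest located minimum.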